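`O=[C:6]1[CH:1]=[C:9](c2ccccc2)[C@@H:2]1C(F)(F)F>>O=[C:6]=[CH:1]/[C:9](c1ccccc1)=[CH:2]\C(F)(F)F`

`O=[C:6]1[CH:1]=[C:9](c2ccccc2)[C@H:2]1Br>>O=[C:6]=[CH:1]/[C:9](c1ccccc1)=[CH:2]\Br`

Each of the two reactions drawn here, read from left to right, is an electrocyclic ring opening of a cyclobutenone to a vinylketene.

The trifluoromethyl member and the bromo member start from the same core: a four-membered ring with a ketone, a carbon-carbon double bond and one saturated carbon. The labels mean the same in both. C6 is the carbonyl carbon, bonded in the ring to C1 and C2. C1 bears a hydrogen and is double-bonded to C9. C9 carries a phenyl group and is bonded to C2. C2 is the saturated ring carbon, with one hydrogen and one further group.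

The change is the same in both members. C6-C2 breaks, and that is where the ring opens. No new bond forms between atoms that were apart. C6-C1 rises to a double bond, C9-C2 rises to a double bond, and C1-C9 drops to a single bond.

The one group that is changed stands on C2: a trifluoromethyl group in the trifluoromethyl member, a bromine atom in the bromo member. It sits directly on a reacting atom. C2 is one end of the bond that breaks and one end of C9-C2.

Each product is an open-chain vinylketene. The oxygen, C6 and C1 form the ketene end, and C9 and C2 form the vinyl part, with the phenyl group on C9 and the changed group on C2.

The energies in both media rest on the geometries optimised in the gas phase; the zero of both barriers is the reactant at its lowest located minimum; which barrier is the lower is said only for gaps over 1.0 kcal/mol; every barrier below is an electronic energy at B3LYP-D3(BJ)/def2-SVP.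

In the gas phase one finds a barrier of 25.3 kcal/mol for the trifluoromethyl member and of 31.8 kcal/mol for the bromo member, a gap of 6.5 kcal/mol with the trifluoromethyl member as the lower.

The trifluoromethyl member's barrier stands at 26.2 kcal/mol and the bromo member's at 32.8 kcal/mol in a conductor-like polarizable continuum model of toluene; the gap is 6.6 kcal/mol, and the lower barrier is the trifluoromethyl member's.

Between the gas phase and the conductor-like model of toluene the two barriers move by +0.9 kcal/mol (the trifluoromethyl member) and +1.0 kcal/mol (the bromo member); the gap, the bromo member's barrier less the trifluoromethyl member's, goes from +6.5 kcal/mol to +6.6 kcal/mol: a move of 0.1 kcal/mol.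

Across 350 counted pairs of 307 reactions in this class, the median size of a barrier's move is 0.8 kcal/mol, that of a gap's move 0.2 kcal/mol; 0.4 kcal/mol or less holds for eight of ten gaps; the order that is called in the gas phase, in 237 pairs, stands in the conductor-like model of toluene in 224, is turned round in none and is too close to call in 13; this pair is one of those counted.

Turning to a further pair of the class, the gap in the gas phase stands for the gap in the conductor-like model of toluene, give or take 0.4 kcal/mol in eight cases of ten; a barrier by itself moves by 0.8 kcal/mol in the median, at least twice as far as a gap (0.2 kcal/mol); these numbers are on the change of medium alone, not on how true the continuum model is.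

With 0.1 kcal/mol, the move of this pair's gap lies within the 0.4 kcal/mol that eight of ten keep; the order of the two holds, with the trifluoromethyl member the lower in the gas phase as in the conductor-like model of toluene.

How often such an estimate holds was counted on some computed cases of the class; for further cases it may hold less often.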